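The six-membered ring of `C[C:7]1=[CH:12][CH:8]=[C:4](c2ccccn2)[CH2:1][CH2:6]1` has two neighbouring saturated carbons, C1 and C6. One of the hydrogens on C1 is named H1, and one of those on C6 is named H6. C1 is bonded to C4, which carries the pyridine ring, and C6 is bonded to C7, which carries the methyl group. C8 and C12 complete the ring, whose two double bonds are C7-C12 and C8-C4. The partner `[CH:11]#[CH:3]` offers two carbons, C11 and C3, joined by a triple bond. With labels, the change reads `C[C:7]1=[CH:12][CH:8]=[C:4](c2ccccn2)[CH2:1][CH2:6]1.[CH:11]#[CH:3]>>C[c:7]1[cH:12][cH:8][c:4](-c2ccccn2)[cH:1][cH:6]1.[CH2:11]=[CH2:3]`.

Which bonds to hydrogen change? H1-C1 and C6-H6 break, while H1-C11 and H6-C3 form. The ring comes out as the benzene ring of `Cc1ccc(-c2ccccn2)cc1`, and the partner comes out as ethylene, `C=C`.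

The step drawn here, read from left to right, is a transfer of two hydrogens from a cyclohexadiene to an alkyne, drawn as one step.

How high is the saddle point of this step, and how many numbers can be quoted for that one structure? For its height, here the level is ωB97M-V/def2-TZVP//B3LYP-D3(BJ)/def2-SVP in the gas phase, energies are told in electronic energy and a barrier is measured from the separated molecules, save where something else is named. The calculation finds a barrier that comes to 32.4 kcal/mol above the separated molecules, in electronic energy at ωB97M-V/def2-TZVP//B3LYP-D3(BJ)/def2-SVP in the gas phase.

What becomes of that number as the kind of energy changes? The next kind along gives a barrier that comes to 29.7 kcal/mol above the separated molecules, in electronic energy with zero-point energy at ωB97M-V/def2-TZVP//B3LYP-D3(BJ)/def2-SVP in the gas phase. The enthalpy of activation is the enthalpy of the saddle point minus that of the separated molecules, with the vibrational, rotational and translational terms included beside the electronic energy. The same saddle point then has a barrier that comes to 28.8 kcal/mol above the separated molecules, in enthalpy at ωB97M-V/def2-TZVP//B3LYP-D3(BJ)/def2-SVP in the gas phase. Passing on, the step shows a barrier that comes to 39.8 kcal/mol above the separated molecules, in free energy (harmonic, 1 atm) at ωB97M-V/def2-TZVP//B3LYP-D3(BJ)/def2-SVP in the gas phase. The treatment of the low modes turns this into a barrier that comes to 40.0 kcal/mol above the separated molecules, in free energy (low modes after Grimme, 1 atm) at ωB97M-V/def2-TZVP//B3LYP-D3(BJ)/def2-SVP in the gas phase. The standard state comes next, with a barrier that comes to 37.9 kcal/mol above the separated molecules, in free energy (harmonic, 1 M) at ωB97M-V/def2-TZVP//B3LYP-D3(BJ)/def2-SVP in the gas phase. Both changes in one treatment leave a barrier that comes to 38.1 kcal/mol above the separated molecules, in free energy (low modes after Grimme, 1 M) at ωB97M-V/def2-TZVP//B3LYP-D3(BJ)/def2-SVP in the gas phase.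

What happens when the method changes over one fixed set of geometries? One set of structures, the saddle point and the minima on both sides as optimised at B3LYP-D3(BJ)/def2-SVP, gives a barrier in electronic energy above the separated molecules in the gas phase of 21.8 kcal/mol at B3LYP-D3(BJ)/def2-SVP, 30.3 kcal/mol at M06-2X/6-31G(d), 30.1 kcal/mol at ωB97X-D/def2-TZVP and 32.4 kcal/mol at ωB97M-V/def2-TZVP. Taking the geometry's own level as the reference, in electronic energy in the gas phase, the change from B3LYP-D3(BJ)/def2-SVP to M06-2X/6-31G(d)//B3LYP-D3(BJ)/def2-SVP raises the barrier, counted from the separated molecules, by 8.5 kcal/mol. With that same reference, in electronic energy in the gas phase, the change from B3LYP-D3(BJ)/def2-SVP to ωB97X-D/def2-TZVP//B3LYP-D3(BJ)/def2-SVP raises the barrier, counted from the separated molecules, by 8.3 kcal/mol.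

Where does the step lead?

The reaction has a reaction energy that comes to -46.8 kcal/mol between the minima at the two ends of the path, in electronic energy at ωB97M-V/def2-TZVP//B3LYP-D3(BJ)/def2-SVP in the gas phase. The path shows a reaction energy that comes to -50.4 kcal/mol between the minima at the two ends of the path, in electronic energy at B3LYP-D3(BJ)/def2-SVP in the gas phase.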